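`C[C:1]1([C:6](=O)c2ccncc2)[CH:4]=[CH:3][CH:8]=[CH:2]1`

Start with the carbon skeleton. The reactant is built on a five-membered carbon ring. The ring carbon C1 has no hydrogen: it carries a methyl group and an acyl group, and the carbonyl carbon of that group, C6, is also joined to a pyridine ring. On either side of C1 sit the ring carbons C2 and C4, each with one hydrogen, and they are drawn double-bonded onward, C2 to C8 and C4 to C3. The reaction as drawn is `C[C:1]1([C:6](=O)c2ccncc2)[CH:4]=[CH:3][CH:8]=[CH:2]1>>C[C:1]1=[CH:2][CH:8]=[CH:3][C@@H:4]1[C:6](=O)c1ccncc1`. C6-C4 forms and C6-C1 breaks. In the drawing the ring bonds shift with them: C1-C2 and C3-C8 each rise to a double bond, and C4-C3 and C8-C2 each drop to a single bond.

As drawn, from left to right, this step is a [1,5]-sigmatropic shift of an acyl group around a cyclopentadiene ring.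

From the structures one would expect a single passage, with no intermediate and no second phase. The forecaster reasoned that an electron-poor acyl carbon would accept density from the ring diene. It argued that the pyridine ring would add to this and that the barrier should come down as a result. The forecaster reasoned that the methyl group on C1 would help loosen C6-C1 and that this bond would change before C6-C4. The forecaster judged that two isomers with such similar conjugation would lie close in energy and that the transition state should therefore be central.

The level is B3LYP-D3(BJ)/def2-SVP in the gas phase, the energies are given in electronic energy and a barrier is counted from the minimum at the reactant end of the path, unless something else is named. By bond order is meant the Wiberg bond order in the IAO basis, by charge the IAO charge.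

For C6 and its contacts to C1 and C4, the point at 24% of the stretch of the path in which the bonds change has an electronic energy at B3LYP-D3(BJ)/def2-SVP in the gas phase of 10.6 kcal/mol above the minimum at the reactant end of the path, with 2.23 Å for C6-C4 (bond order 0.08), 1.62 Å for C6-C1 (0.82).

Where does the transition state lie? The transition state comes at 53% of the stretch of the path in which the bonds change. The blind forecast that the transition state would be central holds: early or late is judged here by the bond orders: on average the two forming and breaking bonds have come 48% of their way at the transition state (early under 40%, late over 60%), which makes it central; the place on the way, in per cent of the stretch, is a second measure.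

And do C6-C1 and C6-C4 change together or one after the other? C6-C1 is half changed at 50% of the stretch of the path in which the bonds change, and C6-C4 is half changed at 58% of that stretch. C6-C1 is further along than C6-C4 at the transition state. Concerning the sequence, the blind forecast that C6-C1 would change before C6-C4 along the path has the numbers leaning in its favour: they put C6-C1 ahead, though not by enough on every measure for a firm call. For the course of the path as a whole, the forecast that the path would run in one stage holds: along the path the bonds change in one stage.

How high is the barrier? The calculation gives a 26.7 kcal/mol barrier above the minimum at the reactant end of the path, in electronic energy at ωB97M-V/def2-TZVP//B3LYP-D3(BJ)/def2-SVP in the gas phase. The path's own energies give a 23.2 kcal/mol barrier above the minimum at the reactant end of the path, in electronic energy at B3LYP-D3(BJ)/def2-SVP in the gas phase. The blind forecast of 23.0 kcal/mol for the barrier in electronic energy above the minimum at the reactant end of the path at B3LYP-D3(BJ)/def2-SVP in the gas phase turned out 0.2 kcal/mol too low, which counts as a hit.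

On the other side of the saddle, for C6-C4 and C6-C1, the point at 99% of the stretch of the path in which the bonds change has an electronic energy at B3LYP-D3(BJ)/def2-SVP in the gas phase of 2.0 kcal/mol above the minimum at the reactant end of the path, with 1.57 Å for C6-C4 (bond order 0.89), 2.30 Å for C6-C1 (0.06).

The path goes on beyond the point at 99% of that stretch: the energy there is still 7.6 kcal/mol above the minimum at the product end of the path. The step shows a reaction energy that comes to -5.6 kcal/mol between the minima at the two ends of the path, in electronic energy at B3LYP-D3(BJ)/def2-SVP in the gas phase. At this level and between these minima, the two isomers lie further apart in energy than the forecaster expected.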